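In `c1cncc(/[CH:8]=[CH:4]/[CH2:2][B:3]2OCCO2)c1>>c1cncc([C@@H:8]([CH:4]=[CH2:2])[B:3]2OCCO2)c1`, the bond to be made is B3-C8 and the bond to be broken is B3-C2. The step drawn here, read from left to right, is a 1,3-borotropic shift of an allylboron compound.

The reactant `[CH:4](=[CH:8]\c1cccnc1)/[CH2:2][B:3]1OCCO1` is a single neutral molecule built on a three-carbon chain of C8, C4 and C2. At one end of the chain, C8 bears one hydrogen and is joined directly to a pyridine ring, at the ring carbon separated from the ring nitrogen by one further carbon. C8 is doubly bonded to C4, which also bears one hydrogen. The drawn double bond is trans, with the pyridine ring on C8 and C2 on C4 on opposite sides of it. C2 is a methylene carbon, bearing two hydrogens and linking C4 to B3. Besides C2, B3 carries two oxygen atoms, and these are joined to each other through a two-carbon bridge. Boron therefore stands in a five-membered ring of B3, two oxygen atoms and two carbon atoms. That ring and the pyridine ring are drawn the same on both sides of the reaction.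

Four bonds enter the account. B3-C8 forms and B3-C2 breaks, so boron exchanges one end of the chain for the other. C4-C8 drops to a single bond, and C2-C4 rises to a double bond. Reactant and product are isomers, with the same atoms on both sides.

The product `[CH2:2]=[CH:4][C@@H:8]([B:3]1OCCO1)c1cccnc1` has a terminal vinyl group in which C2 bears its two hydrogens and no boron. C8 now bears four different groups, namely hydrogen, the pyridine ring, B3 and C4, and is a stereocentre, drawn in one configuration.

B3LYP-D3(BJ)/def2-SVP for energies, geometries and harmonic frequencies alike, an ideal gas at 298.15 K and 1 atm; in this class one molecule passes through the saddle point, and barriers count from the reactant at its lowest located minimum. The Gibbs free energy of activation is the electronic barrier plus the changes in zero-point energy and thermal enthalpy, plus the entropy term, which is minus the temperature times the change in entropy. The barrier goes from 42.0 kcal/mol in electronic energy to 44.1 kcal/mol in free energy: by +2.1 kcal/mol. One molecule keeps its translation and nearly all its rotation: the entropy term alone comes to +3.9 kcal/mol. 131 reactions counted for the class: a median correction of +2.8 kcal/mol, four in five between +1.4 kcal/mol and +4.1 kcal/mol; here it lies inside that range. For a further reaction of the class: its electronic barrier plus 2.8 kcal/mol, margin 1.4 kcal/mol: enough in at least four of five counted reactions. This reaction's own sum, 44.8 kcal/mol, misses the computed 44.1 kcal/mol by 0.7 kcal/mol: inside the margin.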